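`C[c:6]1[n:3]o[c:5](N)[c:7]1C`

Start with the ring as drawn. Every member is a five-membered ring holding one oxygen and one nitrogen side by side, and three carbons. C5 is bonded to the ring oxygen and carries an amino group outside the ring. C7, next to it, carries a methyl group. C6 sits between C7 and the ring nitrogen N3, and it is the only place where the members differ. The methyl member is `Cc1noc(N)c1C`, the hydroxy member `Cc1c(O)noc1N`, the hydrogen member `Cc1cnoc1N` and the amino member `Cc1c(N)noc1N`.

The reaction is an isomerisation inside this one ring, written out for the methyl member as `C[c:6]1[n:3]o[c:5](N)[c:7]1C>>C[C:6]1=[C:7](C)[C@@:5]2(N)O[N:3]12`. N3 reaches across the ring and C5-N3 forms. That new bond divides the old ring in two: a three-membered ring made of N3, the oxygen and C5, and a four-membered ring made of N3, C5, C7 and C6. The double bonds move along with it. C5-C7 drops to a single bond, C6-N3 drops to a single bond as well, and the bond between C6 and C7 rises to a double bond. The product of the methyl member is `CC1=C(C)[C@@]2(N)ON12`, that of the amino member `CC1=C(N)N2OC12N`.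

Where does the varied group stand in all this? It is on C6, which is directly bonded to N3, one of the two atoms that make the new bond. C6 is also one end of the new double bond. The group is two bonds away from C5, the other atom of the new bond. Read as drawn, two members put an atom with a lone pair on C6, the hydroxy and the amino member, and two put carbon or hydrogen there, the methyl and the hydrogen member.

From the structures alone, the forecaster expected a costly reaction in every member, with the differences coming from the group on C6. The forecaster reasoned that a lone-pair group on C6 would push electron density toward N3 and make it a readier partner for C5. It reasoned further that such a group would steady the double bond growing between C6 and C7, along with any positive character appearing on C6. The forecaster judged the amino group to be the strongest donor of the four, with the hydroxy group expected to come next. The methyl group was thought to give only weak help. Hydrogen was expected to give none at all.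

Now to the energies, and the convention comes with them: the level is ωB97M-V/def2-TZVP//B3LYP-D3(BJ)/def2-SVP in the gas phase and the energies are given in electronic energy, unless something else is named; a barrier is counted from the minimum at the reactant end of the path. On the ranking of the four barriers, the blind forecast that the barriers would rise in the order the amino member, the hydroxy member, the methyl member and the hydrogen member holds as far as the calculation tells them apart: in rising order of the barrier in electronic energy above the minimum at the reactant end of the path at ωB97M-V/def2-TZVP//B3LYP-D3(BJ)/def2-SVP in the gas phase: the amino member, 72.2 kcal/mol, and the hydroxy member, 72.8 kcal/mol, about the same; the methyl member, 76.2 kcal/mol; the hydrogen member, 77.8 kcal/mol. Across the four members the calculation finds a range of 5.6 kcal/mol between the lowest and the highest value of the barrier in electronic energy above the minimum at the reactant end of the path at ωB97M-V/def2-TZVP//B3LYP-D3(BJ)/def2-SVP in the gas phase in the series.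

What does the product cost in each case? For the methyl member the computed path ends with a reaction energy for the methyl member of 63.8 kcal/mol in electronic energy between the minima at the two ends of the path at ωB97M-V/def2-TZVP//B3LYP-D3(BJ)/def2-SVP in the gas phase. The hydroxy member comes out with a reaction energy for the hydroxy member of 64.7 kcal/mol in electronic energy between the minima at the two ends of the path at ωB97M-V/def2-TZVP//B3LYP-D3(BJ)/def2-SVP in the gas phase. The hydrogen member has a reaction energy for the hydrogen member of 65.2 kcal/mol in electronic energy between the minima at the two ends of the path at ωB97M-V/def2-TZVP//B3LYP-D3(BJ)/def2-SVP in the gas phase. For the amino member the value is a reaction energy for the amino member of 63.2 kcal/mol in electronic energy between the minima at the two ends of the path at ωB97M-V/def2-TZVP//B3LYP-D3(BJ)/def2-SVP in the gas phase.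

How far has the new bond closed at the top of the path? As to position, the transition state is central in all four members. The optimised saddle points have C5-N3 measuring 1.82 Å at the transition state of the methyl member and C5-N3 measuring 1.79 Å at the transition state of the hydroxy member. The other two show C5-N3 measuring 1.82 Å at the transition state of the hydrogen member and C5-N3 measuring 1.79 Å at the transition state of the amino member.

Last, the two atoms that join, and what they carry; here the charges are IAO charges and the bond orders are of Wiberg's kind, in the IAO basis, at B3LYP-D3(BJ)/def2-SVP. The methyl member has C5 with a charge of 0.46 e at the transition state of the methyl member and N3 with a charge of -0.33 e. The hydroxy member has C5 with a charge of 0.47 e at the transition state of the hydroxy member and N3 with a charge of -0.35 e. In the hydrogen member one finds C5 with a charge of 0.46 e at the transition state of the hydrogen member and N3 with a charge of -0.31 e. The amino member shows C5 with a charge of 0.46 e at the transition state of the amino member and N3 with a charge of -0.34 e.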